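`C[CH2:8][S:2][S@:1](c1cccc(C(F)(F)F)c1)=[O:5]>>C[CH:8]=[S:2].FC(F)(F)c1cccc([S:1][OH:5])c1`

`C[CH2:8][S:2][S@@:1](c1c(F)c(F)c(F)c(F)c1F)=[O:5]>>C[CH:8]=[S:2].Fc1c(F)c(F)c([S:1][OH:5])c(F)c1F`

Read from left to right, both reactions drawn here are of one class: each is a syn elimination of a thiosulfinate over five centres, giving a thiocarbonyl compound and a sulfenic acid.

What stays the same in the 3-(trifluoromethyl)phenyl member and the pentafluorophenyl member is the reacting core. Each reactant is a thiosulfinate that carries an ethyl group, whose methylene carbon C8 is bonded to the sulfur S2. S2 is bonded in turn to the sulfinyl sulfur S1, and S1 bears the oxygen O5 through a double bond as drawn, along with an aryl ring. The same changes are drawn in both reactions: H8 is transferred from C8 to O5, so that H8-O5 forms and H8-C8 breaks; S2-S1 breaks as well, S1-O5 drops to a single bond, and C8-S2 rises to a double bond.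

The one group that differs is the aryl ring. It stands directly on S1, an atom that gives up its bond to S2, and the bond from S1 to the ring is drawn alike on both sides of each arrow. In the 3-(trifluoromethyl)phenyl member the ring carries a trifluoromethyl group meta to S1, and its four other free positions hold hydrogen. In the pentafluorophenyl member each of the five ring carbons not bonded to S1 bears a fluorine.

Both reactions give ethanethial, in which C8 keeps its methyl group. The partner product in each is a sulfenic acid: S1 is bonded to its aryl ring and to the hydroxyl group made of O5 and the former H8.

The geometries come from B3LYP-D3(BJ)/def2-SVP for both kinds of energy, the harmonic frequencies from the same level; no lower barrier is named where the two lie within 1.0 kcal/mol; both members' barriers are counted from the reactant at its lowest located minimum; the numbers compared are barriers at B3LYP-D3(BJ)/def2-SVP in the gas phase; a free energy here means 298.15 K and an ideal gas at 1 atm for every molecule. For the 3-(trifluoromethyl)phenyl member the barrier in electronic energy is 16.9 kcal/mol, for the pentafluorophenyl member it is 15.5 kcal/mol; the gap is 1.4 kcal/mol, and the lower barrier is the pentafluorophenyl member's. In free energy the barrier is 13.7 kcal/mol for the 3-(trifluoromethyl)phenyl member and 12.7 kcal/mol for the pentafluorophenyl member; the gap, 1.0 kcal/mol, is too close to call. Going from electronic energy to free energy, the barrier of the 3-(trifluoromethyl)phenyl member moves by -3.2 kcal/mol, that of the pentafluorophenyl member by -2.8 kcal/mol; the pentafluorophenyl member's barrier less the 3-(trifluoromethyl)phenyl member's makes a gap of -1.4 kcal/mol before the change and of -1.0 kcal/mol after, a move of 0.4 kcal/mol. Among 87 counted pairs that 71 reactions of the class form, a barrier's move has a median size of 3.2 kcal/mol, a gap's move one of 0.3 kcal/mol, and eight of ten gaps move by no more than 0.7 kcal/mol; where the gap is called in electronic energy, in 39 pairs, the order holds in free energy in 29, turns in none and is too close to call in 10; this pair is one of those counted. When a further pair of the class is taken up, carry the gap over from electronic energy to free energy unchanged and allow 0.7 kcal/mol, which covers eight cases of ten; the barriers themselves move at least twice as far: 3.2 kcal/mol in the median against 0.3 kcal/mol; these numbers are on the change of the kind of energy alone, not on how true the harmonic treatment is. Here the gap moves by 0.4 kcal/mol, which is within the allowance of 0.7 kcal/mol; the pair's order, called in electronic energy, comes too close to call in free energy.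

How often such an estimate holds was counted on some computed cases of the class; for further cases it may hold less often.

Oxidised sulfur needs a larger basis than def2-SVP. B3LYP-D3(BJ)/def2-SVP puts the electronic barriers too low: on the same geometries ωB97M-V/def2-TZVP gives 29.5 kcal/mol for the 3-(trifluoromethyl)phenyl member and 26.2 kcal/mol for the pentafluorophenyl member. In free energy, by the same corrections as above, they become 26.3 kcal/mol for the 3-(trifluoromethyl)phenyl member and 23.4 kcal/mol for the pentafluorophenyl member, so there the pentafluorophenyl member has the lower barrier.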